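How much does the barrier of this hydrogen transfer depend on the level of theory?

Four bonds are at stake in `FC(F)[CH2:5][OH:9].c1csc([CH:8]=[O:6])c1>>FC(F)[CH:5]=[O:9].c1csc([CH2:8][OH:6])c1`: H5-C5 and O9-H9 break, while H5-C8 and H9-O6 form. Let us read that off the structures slowly. In `[OH:9][CH2:5]C(F)F`, C5 carries H5 and the oxygen O9, O9 carries H9, and the carbon next to C5 holds the two fluorines. In `[O:6]=[CH:8]c1cccs1`, the carbonyl carbon C8 is attached to the five-membered ring, right beside its sulphur atom, and is double-bonded to O6. H5 has to travel from C5 to C8, and H9 from O9 to O6. That leaves C5-O9, which rises to a double bond in `O=CC(F)F`, and C8-O6, which drops to a single bond in `OCc1cccs1`. As drawn, from left to right, this step is an uncatalysed transfer of two hydrogens from an alcohol to a carbonyl group.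

Your question needs one thing settled beforehand: which structures carry the numbers. The saddle point and the minima on both sides were optimised at B3LYP-D3(BJ)/def2-SVP, and each other level is a single point on those geometries. Three questions are then open. How high is the barrier at each level? What reaction energy does each level give? And how far does each single point lie from the geometry's own level?

Unless something else is named, barriers are counted from the separated molecules and given in electronic energy, in the gas phase, at B3LYP-D3(BJ)/def2-SVP. Start with the geometry's own level, which has a barrier that comes to 27.0 kcal/mol above the separated molecules, in electronic energy at B3LYP-D3(BJ)/def2-SVP in the gas phase. The first single point delivers a barrier that comes to 35.6 kcal/mol above the separated molecules, in electronic energy at B3LYP/6-31G(d)//B3LYP-D3(BJ)/def2-SVP in the gas phase. The second delivers a barrier that comes to 35.4 kcal/mol above the separated molecules, in electronic energy at M06-2X/6-311+G(d,p)//B3LYP-D3(BJ)/def2-SVP in the gas phase. The third delivers a barrier that comes to 34.9 kcal/mol above the separated molecules, in electronic energy at M06-2X/def2-TZVP//B3LYP-D3(BJ)/def2-SVP in the gas phase.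

Now the two sides of the reaction, in the same sequence. The geometry's own level has a reaction energy that comes to 14.0 kcal/mol between the separate, relaxed molecules of the two sides, in electronic energy at B3LYP-D3(BJ)/def2-SVP in the gas phase. The first single point delivers a reaction energy that comes to 14.4 kcal/mol between the separate, relaxed molecules of the two sides, in electronic energy at B3LYP/6-31G(d)//B3LYP-D3(BJ)/def2-SVP in the gas phase. The second delivers a reaction energy that comes to 12.5 kcal/mol between the separate, relaxed molecules of the two sides, in electronic energy at M06-2X/6-311+G(d,p)//B3LYP-D3(BJ)/def2-SVP in the gas phase. The third delivers a reaction energy that comes to 12.5 kcal/mol between the separate, relaxed molecules of the two sides, in electronic energy at M06-2X/def2-TZVP//B3LYP-D3(BJ)/def2-SVP in the gas phase.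

That brings us to the direct answer, one single point at a time. Going from B3LYP-D3(BJ)/def2-SVP to B3LYP/6-31G(d)//B3LYP-D3(BJ)/def2-SVP, in electronic energy in the gas phase, raises the barrier, counted from the separated molecules, by 8.6 kcal/mol. Next, going from B3LYP-D3(BJ)/def2-SVP to M06-2X/6-311+G(d,p)//B3LYP-D3(BJ)/def2-SVP, in electronic energy in the gas phase, raises the barrier, counted from the separated molecules, by 8.4 kcal/mol. And finally, going from B3LYP-D3(BJ)/def2-SVP to M06-2X/def2-TZVP//B3LYP-D3(BJ)/def2-SVP, in electronic energy in the gas phase, raises the barrier, counted from the separated molecules, by 7.9 kcal/mol.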